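Notes for later. Start at the reactant end of the path, where every bond still stands as drawn: `COC[N+:3](=[CH2:4])[B-:5](F)(F)[CH2:2]/[CH:6]=[CH:8]/C`. N3 carries the formal plus charge, a methoxymethyl group and a double bond to C4, a bare methylene end. B5 carries the formal minus charge, two fluorines and its bonds to N3 and C2. From C2 the chain runs on to C6, and C6 has a double bond to C8, which bears a methyl group. Walk it round: C4, N3, B5, C2, C6, C8, six atoms in a row, with C4 and C8 as the two open ends. A bond between those ends closes a ring of six.

The whole step as drawn: `COC[N+:3](=[CH2:4])[B-:5](F)(F)[CH2:2]/[CH:6]=[CH:8]/C>>COC[N:3]([CH2:4][C@@H:8](C)[CH:6]=[CH2:2])[B:5](F)F`. As drawn, from left to right, this step is a transfer of the allyl group from boron to the imine carbon within the adduct of an allylborane with an imine, over a ring of six, giving an aminoborane.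

Lay the two sides next to each other. C8-C4 forms and C2-B5 breaks. C6-C2 rises to a double bond, C8-C6 drops to a single bond, and N3-C4 drops to a single bond. N3-B5 is drawn single on both sides. On the right, N3 and B5 carry no formal charge, B5 holds its two fluorines and N3, and C8 is a defined stereocentre with a hydrogen, its methyl group, C6 and C4 on it. C2 is now the methylene end of a vinyl group.

Now the numbers, with two conventions to pin down. For the energies, unless something else is named, barriers are counted from the minimum at the reactant end of the path and given in electronic energy, in the gas phase, at B3LYP-D3(BJ)/def2-SVP. For the bonds, by bond order is meant the Wiberg bond order in the IAO basis.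

The bonds to look at are C8-C4 and C2-B5. In the calculation, once 25% of the stretch of the path in which the bonds change lies behind, the electronic energy at B3LYP-D3(BJ)/def2-SVP in the gas phase has come to 2.6 kcal/mol above the minimum at the reactant end of the path; C8-C4 measures 2.28 Å (bond order 0.26), C2-B5 measures 1.71 Å (0.72).

Where does the transition state lie? The transition state comes at 36% of the stretch of the path in which the bonds change.

How high does the climb go at that point? The climb comes out as a barrier that comes to 3.2 kcal/mol above the minimum at the reactant end of the path, in electronic energy at B3LYP-D3(BJ)/def2-SVP in the gas phase. Beside it, the calculation has a barrier that comes to 5.8 kcal/mol above the minimum at the reactant end of the path, in electronic energy at ωB97M-V/def2-TZVP//B3LYP-D3(BJ)/def2-SVP in the gas phase.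

Is that transition state early or late? At the transition state the two forming and breaking bonds stand, on average, at 32% of their change in bond order; under 40% counts as early and over 60% as late, so it is early; the per cent of the stretch measures something else, the place on the way. Along the path the bonds change in one stage. At the transition state the six reacting atoms of the ring lie roughly as in the chair form of cyclohexane, not as in its boat form.

Back to C8-C4 and C2-B5 once more. In the computed path, once 99% of the stretch of the path in which the bonds change lies behind, the electronic energy at B3LYP-D3(BJ)/def2-SVP in the gas phase has come to 21.4 kcal/mol below the minimum at the reactant end of the path; C8-C4 measures 1.56 Å (bond order 0.95), C2-B5 measures 2.59 Å (0.07).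

The point at 99% of that stretch is not the path's end: its energy stands 6.1 kcal/mol above the minimum at the product end of the path. The calculation gives a reaction energy of -27.5 kcal/mol between the minima at the two ends of the path, in electronic energy at B3LYP-D3(BJ)/def2-SVP in the gas phase.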